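`C[C:5]1=[CH:1]C[CH:3]=[CH:2]1.N#C/[CH:9]=[CH:4]\C#N`

On seeing the two structures, the forecaster thought of a cycloaddition in one concerted step. The forecaster reasoned that the two cyano groups pull electron density out of the alkene and that the methyl group feeds the diene slightly. It reasoned that a ring already locked in the reactive shape should react over a barrier that is not high. The forecaster argued that the methyl group next to C1 should make the bond at that terminus the longer of the two new ones, and it thought that the difference would be small since the alkene carries the same group at both ends. The forecaster pictured both new bonds as still well extended at the saddle point, and it judged that the transition state would be early.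

What has to be settled before any of this can be weighed? To begin with, who is who: partner A is `C[C:5]1=[CH:1]C[CH:3]=[CH:2]1`, which bears C1, C2, C3 and C5, and partner B is `N#C/[CH:9]=[CH:4]\C#N`, which bears C4 and C9. The whole step, with its labels, is `C[C:5]1=[CH:1]C[CH:3]=[CH:2]1.N#C/[CH:9]=[CH:4]\C#N>>C[C:5]1=[CH:2][C@H:3]2C[C@@H:1]1[C@H:9](C#N)[C@@H:4]2C#N`. As drawn, C1-C9 forms and C3-C4 forms. C1-C5 drops to a single bond, C2-C3 drops to a single bond, C9-C4 drops to a single bond, and C5-C2 rises to a double bond. The reacting atoms make a ring of six at the saddle point, and the approach is exo.

How long is the new bond at the methyl-bearing side of the diene? The optimised saddle point has C1-C9 at 2.19 Å at the transition state. On that distance, the forecast of 2.27 Å for C1-C9 is 0.08 Å longer than the calculated value and counts as a hit. And the bond at the other terminus? There the geometry shows C3-C4 at 2.24 Å. The forecast of 2.22 Å for C3-C4 is 0.02 Å shorter than the calculated value and counts as a hit. For scale, the finished adduct holds C1-C9 at 1.58 Å at the product end of the path and C3-C4 at 1.58 Å.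

Lengths alone do not say how much bonding there is, and a second measure is needed. It has to be defined: the bond orders are of Wiberg's kind, in the IAO basis and the charges are IAO charges, at B3LYP-D3(BJ)/def2-SVP. By this measure, C1-C9 has made 40% of its change in bond order at the transition state, and C3-C4 has made 37% of its change in bond order. Over the pair, the two forming bonds have made 39% of their change in bond order on average. As to where the saddle point lies between the two sides, the blind forecast that the transition state would be early holds: the transition state is early.

How much charge passes between the molecules at that point? In the calculation, partner A has given up 0.25 e of charge at the transition state.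

What remains is the height of the climb, and a height means nothing until its convention is fixed. Throughout, the level is PBE0-D3(BJ)/def2-TZVP//B3LYP-D3(BJ)/def2-SVP in the gas phase and the energies are given in electronic energy, unless something else is named; a barrier is counted from the separated molecules. What does the product end look like on this scale? The computed result is a -34.6 kcal/mol reaction energy in electronic energy between the separate, relaxed molecules of the two sides at PBE0-D3(BJ)/def2-TZVP//B3LYP-D3(BJ)/def2-SVP in the gas phase. How is the climb composed? At the geometry's own level, the 17.8 kcal/mol of electronic energy to distort partner A, the 11.5 kcal/mol of electronic energy to distort partner B and the electronic interaction energy of -24.0 kcal/mol between them add up to the barrier of 5.3 kcal/mol in electronic energy above the separated molecules at B3LYP-D3(BJ)/def2-SVP in the gas phase. How high, then, is it under the stated convention? The calculation finds a 4.5 kcal/mol barrier in electronic energy above the separated molecules at PBE0-D3(BJ)/def2-TZVP//B3LYP-D3(BJ)/def2-SVP in the gas phase. Against this figure, the blind forecast of 21.0 kcal/mol for the barrier in electronic energy above the separated molecules at PBE0-D3(BJ)/def2-TZVP//B3LYP-D3(BJ)/def2-SVP in the gas phase lies 16.5 kcal/mol over the calculated value.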